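Which bonds have to change in this reaction, `C[c:6]1[n:4][n:1](-c2cccc(-c3ccncc3)c2)[c:5](=O)[o:2]1>>C[C:6]#[N+:4][N-:1]c1cccc(-c2ccncc2)c1.O=[C:5]=[O:2]`, and what does it take?

The step drawn here, read from left to right, is a loss of carbon dioxide from a 1,3,4-oxadiazol-2(3H)-one to a nitrile imine.

C6-O2 and N1-C5 are the two bonds that break, and both belong to the same ring. No bond forms between atoms that are apart in the reactant. Let us look at that ring closely, since everything in this step happens there.

The reactant is one neutral molecule with a ring of five atoms. Going round the ring, C6 is bonded to N4, N4 to N1, N1 to C5, C5 to O2, and O2 back to C6. Written with localised bonds, the ring has a double bond between C6 and N4. C6 carries a methyl group. C5 carries a carbonyl oxygen outside the ring, so this carbon is bonded to two oxygens and to N1. N1 carries the aryl group, a benzene ring with a pyridine ring at the position meta to N1. The pyridine ring is attached through its carbon opposite the pyridine nitrogen. N4 and O2 carry nothing beyond their ring neighbours.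

Breaking the two ring bonds gives two molecules. One is carbon dioxide: C5-O2 rises to a double bond, and C5 now has a double bond to each of its two oxygens. The other is an open chain, the nitrile imine. In it, C6-N4 rises to a triple bond, N4 bears a formal positive charge, and N1 bears a formal negative charge. C6 keeps its methyl group, N1 keeps its aryl group, and N1 stays bonded to N4.

Counted from the reactant at its lowest located minimum; in this class one molecule passes through the saddle point; all at B3LYP-D3(BJ)/def2-SVP in the gas phase, the geometries and harmonic frequencies too.

Added here is the change in zero-point energy, the energy that a molecule's vibrations keep even at absolute zero.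

In electronic energy 53.8 kcal/mol, with zero-point energy 50.2 kcal/mol: this reaction's correction comes to -3.6 kcal/mol.

Over 83 counted reactions of the class: a median of -3.3 kcal/mol, -3.6 kcal/mol to -3.0 kcal/mol for four in five.

What to try on a further reaction of the class: take off 3.3 kcal/mol, allow a margin of 0.3 kcal/mol; at least four cases in five stayed inside that.

53.8 kcal/mol less 3.3 kcal/mol leaves 50.5 kcal/mol; computed: 50.2 kcal/mol; the gap, 0.3 kcal/mol, lies inside the margin.

How often such an estimate holds was counted on some computed cases of the class; for further cases it may hold less often.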